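In `C=[C:8](C[O:5][C:2](=O)O)[O:1]O>>C=[C:8]1C[O:5]1.O=[C:2](O)[O:1]O`, the bonds C2-O1 and C8-O5 form and the bonds C2-O5 and C8-O1 break. In this step two carbon-oxygen bonds form and two carbon-oxygen bonds break; the steps of its class, steps that start from one molecule, taken from two public data sets and computed anew, all share this pattern of bonds between the same elements. Of a structure only the changing bonds, and which of them have an atom in common, decide on membership; 9 non-hydrogen atoms is the largest member's size.

What does the reactant carry at these atoms? C8 is an alkene carbon: a double bond ties it to a terminal methylene, O1 links it to the hydroxyl of a hydroperoxy group, and a methylene linker ties it to O5. O5 is an ether-type oxygen between that linker and C2. C2 is the carbon of a carbonate group and bears, besides O5, a carbonyl oxygen and a hydroxyl group.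

Which atoms take part in the exchange? C8, O1, C2 and O5 are the reacting atoms, and at the saddle point they form a ring of four atoms.

What is new in the products? The step gives two molecules. In one, the C8-O5 bond closes a three-membered ring of C8, the linker carbon and O5, and C8 now bears O5 where it bore O1. In the other, the C2-O1 bond is new: C2 now bears the hydroperoxy group where it bore O5.

Geometries from B3LYP-D3(BJ)/def2-SVP; on them electronic energies in the gas phase, barriers from the minimum at the reactant end of the path. 95.8 kcal/mol at M06-2X/def2-TZVP, 91.7 kcal/mol at ωB97M-V/def2-TZVP: this step's barrier moves by -4.1 kcal/mol between the two. The class's own record, 127 steps computed alike: a median move of -5.4 kcal/mol, eight of ten from -6.3 kcal/mol to -3.8 kcal/mol: this step lies inside that span. For a next step of this class computed alike: add the class's median to the barrier at M06-2X/def2-TZVP and allow for 1.6 kcal/mol: in eight of ten or more of these steps the sum lay that near the barrier at ωB97M-V/def2-TZVP. If nothing is added, this step's barrier at M06-2X/def2-TZVP is 4.1 kcal/mol off the one at ωB97M-V/def2-TZVP; once the median is added the distance is 1.3 kcal/mol (the sum: 90.4 kcal/mol): within the allowance. This step belongs to the 127 steps counted.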